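Take the labels in `CCO[C:4]1=[CH:2][C:8](=O)[C@@H:1]1F>>CCO/[C:4]([CH:2]=[C:8]=O)=[CH:1]/F` and ask what has to change. C8-C1 breaks. C8-C2 rises to a double bond, C4-C1 rises to a double bond, and C2-C4 drops to a single bond. No bond forms between atoms that were apart. The drawing shows a four-membered carbon ring in the reactant, with the ethoxy group on C4, the fluorine on C1 and the carbonyl oxygen on C8, and it shows no ring in the product. As drawn, from left to right, this step is an electrocyclic ring opening of a cyclobutenone to a vinylketene.

That list says which bonds change and leaves the cost open. What has to be known? How high is the barrier? What is the reaction energy? And a barrier is always a barrier at some level, so how far does each number differ from one level to the next?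

Before any number is trusted, its origin needs stating. The saddle point and the minima on both sides were optimised at B3LYP-D3(BJ)/def2-SVP, in the gas phase. Every other level here is a single point on those geometries, with no optimisation of its own.

For what comes, energies are given in electronic energy at B3LYP-D3(BJ)/def2-SVP in the gas phase, unless something else is named, and a barrier is counted from the reactant at its lowest located minimum. How high does the step stand? The calculation gives it a barrier of 31.8 kcal/mol in electronic energy above the reactant at its lowest located minimum at B3LYP-D3(BJ)/def2-SVP in the gas phase. And what separates the two sides? Here the answer is a reaction energy in electronic energy between the separate, relaxed molecules of the two sides at B3LYP-D3(BJ)/def2-SVP in the gas phase that comes to 1.8 kcal/mol.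

The same structures now go through further single points. The first of these yield a barrier of 35.4 kcal/mol in electronic energy above the reactant at its lowest located minimum at M06-2X/def2-TZVP//B3LYP-D3(BJ)/def2-SVP in the gas phase. For the two sides they yield a reaction energy in electronic energy between the separate, relaxed molecules of the two sides at M06-2X/def2-TZVP//B3LYP-D3(BJ)/def2-SVP in the gas phase that comes to 3.2 kcal/mol. What is the shift in the barrier? Going from B3LYP-D3(BJ)/def2-SVP to M06-2X/def2-TZVP//B3LYP-D3(BJ)/def2-SVP, in electronic energy in the gas phase, raises the barrier, counted from the reactant at its lowest located minimum, by 3.6 kcal/mol.

Now a test with one thing altered: what does another functional give on the basis set of the geometry's own level? Here the step has a barrier of 37.4 kcal/mol in electronic energy above the reactant at its lowest located minimum at ωB97X-D/def2-SVP//B3LYP-D3(BJ)/def2-SVP in the gas phase. The two sides are separated by a reaction energy in electronic energy between the separate, relaxed molecules of the two sides at ωB97X-D/def2-SVP//B3LYP-D3(BJ)/def2-SVP in the gas phase that comes to 6.3 kcal/mol. And the shift? Going from B3LYP-D3(BJ)/def2-SVP to ωB97X-D/def2-SVP//B3LYP-D3(BJ)/def2-SVP, in electronic energy in the gas phase, raises the barrier, counted from the reactant at its lowest located minimum, by 5.6 kcal/mol.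

One question remains: what happens when that functional stays and the basis set is exchanged? Single points with that exchange place the step at a barrier of 37.1 kcal/mol in electronic energy above the reactant at its lowest located minimum at ωB97X-D/6-311+G(d,p)//B3LYP-D3(BJ)/def2-SVP in the gas phase. The two sides come out with a reaction energy in electronic energy between the separate, relaxed molecules of the two sides at ωB97X-D/6-311+G(d,p)//B3LYP-D3(BJ)/def2-SVP in the gas phase that comes to 7.2 kcal/mol. Measured against the geometry's own level, the last shift is this: going from B3LYP-D3(BJ)/def2-SVP to ωB97X-D/6-311+G(d,p)//B3LYP-D3(BJ)/def2-SVP, in electronic energy in the gas phase, raises the barrier, counted from the reactant at its lowest located minimum, by 5.3 kcal/mol.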